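`COC(=O)[C:8]1=[CH:7][C@@H:3]2[C@](C)(C(F)(F)F)C[C@H:2]1[O:6][C:9]2=O`

Notes on a bridged lactone, structures first. C8 carries the ester group and sits in a double bond to C7. C3 is bonded to C7, to the quaternary carbon with its methyl and trifluoromethyl groups, and to C9, the carbonyl carbon of the bridge. C2 is bonded to C8, to O6 and to a ring methylene that joins it to the quaternary carbon. O6 closes the bridge to C9.

The step as drawn: `COC(=O)[C:8]1=[CH:7][C@@H:3]2[C@](C)(C(F)(F)F)C[C@H:2]1[O:6][C:9]2=O>>COC(=O)[C:8]1=[CH:2]C[C@@](C)(C(F)(F)F)[CH:3]=[CH:7]1.O=[C:9]=[O:6]`.

As drawn, from left to right, this step is a retro-Diels-Alder loss of carbon dioxide from the bicyclic adduct of a 2-pyrone and an alkene.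

Two bonds break, C3-C9 and C2-O6. C3-C7 and C8-C2 each rise to a double bond, O6-C9 rises to a double bond as well, and C7-C8 drops to a single bond.

From the structures alone the forecaster reasoned that the step ran as the reverse of a cycloaddition, so it expected a single transition state. The forecaster judged C2-O6 to be the weaker and more polar of the two breaking bonds. It reasoned that the neighbouring double bond would delocalize the character building up at C2. C3-C9 was thought to be the stronger bond. C3-C9 should lag, completing only as the new double bonds established themselves. So C2-O6 should change first within that one stage. The forecaster argued that two bonds would stretch without much ionic stabilization, and that this would set the height of the barrier. It reasoned that a moderate driving force would put the transition state roughly midway.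

Bookkeeping for the path: the level is B3LYP-D3(BJ)/def2-SVP in the gas phase and the energies are given in electronic energy, unless something else is named; a barrier is counted from the minimum at the reactant end of the path. Bond orders are Wiberg bond orders in the IAO basis and charges are IAO charges.

Look at C3-C9 and C2-O6: 3% into the stretch of the path in which the bonds change, the electronic energy at B3LYP-D3(BJ)/def2-SVP in the gas phase stands at 8.1 kcal/mol above the minimum at the reactant end of the path; C3-C9 is 1.55 Å long (bond order 0.90), C2-O6 is 1.61 Å long (0.81).

Where does the transition state lie? The transition state lies at 52% of the stretch of the path in which the bonds change. At that point, look again at C3-C9 and C2-O6: 52% into the stretch of the path in which the bonds change, the electronic energy at B3LYP-D3(BJ)/def2-SVP in the gas phase stands at 31.5 kcal/mol above the minimum at the reactant end of the path; C3-C9 is 1.82 Å long (bond order 0.56), C2-O6 is 2.16 Å long (0.27). The point at 52% of that stretch is not the path's end: its energy stands 38.8 kcal/mol above the minimum at the product end of the path. In the calculation the step has a -7.3 kcal/mol reaction energy in electronic energy between the minima at the two ends of the path at B3LYP-D3(BJ)/def2-SVP in the gas phase.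

Do C3-C9 and C2-O6 change together or one after the other? C2-O6 is half changed at 39% of the stretch of the path in which the bonds change, and C3-C9 is half changed at 58% of that stretch. At the transition state, C2-O6 is further along than C3-C9. The blind forecast that C2-O6 would change before C3-C9 along the path holds: along the path C3-C9 lags behind C2-O6.

Now the position of the transition state: the blind forecast that the transition state would be central holds: the two breaking bonds have made 55% of their change in bond order at the transition state, on average: by that measure (under 40% early, over 60% late) it is central; where it lies on the way, in per cent of the stretch, is another measure. The blind forecast that the path would run in one stage holds: the path runs in one stage.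

How high is the climb? The calculation gives a barrier in electronic energy above the minimum at the reactant end of the path at ωB97M-V/def2-TZVP//B3LYP-D3(BJ)/def2-SVP in the gas phase that comes to 37.5 kcal/mol. Beside it stands a barrier in electronic energy above the minimum at the reactant end of the path at B3LYP-D3(BJ)/def2-SVP in the gas phase that comes to 31.5 kcal/mol. The blind forecast of 30.0 kcal/mol for the barrier in electronic energy above the minimum at the reactant end of the path at B3LYP-D3(BJ)/def2-SVP in the gas phase came out 1.5 kcal/mol too low, which counts as a hit.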